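On first sight of the structures the forecaster thought of a dipole with two unlike ends, a carbon terminus and a nitrogen terminus. The step in question is `[CH:9]#[N+:6][NH-:1].CC(=O)OC[C:5]1=[CH:3]CCC1>>CC(=O)OC[C@@:5]12CCC[C@@H:3]1[NH:1][N:6]=[CH:9]2`. The step drawn here, read from left to right, is a 1,3-dipolar cycloaddition of a nitrile imine to an alkene. Partner A is `[CH:9]#[N+:6][NH-:1]`, which bears N1, N6 and C9, and partner B is `CC(=O)OC[C:5]1=[CH:3]CCC1`, which bears C3 and C5.

What can be read off the drawing? In partner A the chain runs from C9 through N6 to N1. In partner B the double bond of the five-membered ring joins C5 and C3; C5 also carries the acetoxymethyl group, and C3 carries one hydrogen. Two bonds form, C9-C5 and N1-C3, and a new five-membered ring closes with N6 in it.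

What has to be known next is how close the ends stand at the saddle point. The forecaster reasoned that the carbon end should be the more nucleophilic terminus, so C9-C5 would normally be the shorter of the two forming bonds. It reasoned that the approach to the more substituted C5 would be harder, and that this would stretch C9-C5 somewhat. The less substituted C3 should let N1 come fairly close. Both distances were expected to lie close to each other, with C9-C5 slightly the shorter. A highly reactive dipole should keep the barrier above the complex in check, while the trisubstitution should raise it a little. With forming bonds still long and a strongly downhill step, the transition state was expected to lie early and to look like the reactants.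

Is there one saddle point between the two ends of the path, or something stranger? The calculation locates a structure with a single imaginary frequency of 359i cm-1, and the path runs in one stage.

How long are the forming bonds there? The optimised structure has a C9-C5 distance of 2.34 Å at the transition state. The forecast of 2.28 Å for C9-C5 was 0.06 Å too short, which counts as a hit. The saddle point also shows an N1-C3 distance of 2.42 Å. As to that second distance, the forecast of 2.38 Å for N1-C3 was 0.04 Å too short, which counts as a hit. For scale, the path ends with a C9-C5 distance of 1.52 Å at the product end of the path and an N1-C3 distance of 1.48 Å.

Lengths alone leave a question open, and a measure of bonding is needed to close it. The charges are IAO charges and the bond orders are of Wiberg's kind, in the IAO basis, at B3LYP-D3(BJ)/def2-SVP. How far have the new bonds come by this point? The saddle point carries a bond order of 0.23 for C9-C5 at the transition state and a bond order of 0.21 for N1-C3. On average the two forming bonds stand at 23% of their change in bond order. The blind forecast that the transition state would be early holds: the transition state is early.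

What of the bonds already present in the partners? The same structure has a bond order of 2.11 for C9-N6 at the transition state, a bond order of 1.61 for C5-C3 and a bond order of 1.49 for N6-N1. Has charge passed from one partner to the other? The calculation assigns a net charge of 0.00 e on partner A at the transition state and a net charge of 0.00 e on partner B at the transition state.

Which pair of frontier orbitals stands closer in energy? The gap from the HOMO of partner B to the LUMO of partner A at B3LYP-D3(BJ)/def2-SVP, 5.9 eV, is smaller than the gap from the HOMO of partner A to the LUMO of partner B at B3LYP-D3(BJ)/def2-SVP, 6.7 eV.

Energies come last, and their terms have to be fixed before any of them can be read. The level is ωB97M-V/def2-TZVP//B3LYP-D3(BJ)/def2-SVP in the gas phase, the energies are given in electronic energy and a barrier is counted from the complex of the two partners, unless something else is named. What does it cost to bend each partner into its saddle-point shape? The electronic distortion energy of partner B at B3LYP-D3(BJ)/def2-SVP in the gas phase, 4.4 kcal/mol, is smaller than that of partner A, 11.0 kcal/mol. How is that cost repaid? The 11.0 kcal/mol of electronic energy to distort partner A, the 4.4 kcal/mol of electronic energy to distort partner B and the electronic interaction energy of -12.3 kcal/mol between them add up to the barrier of 3.1 kcal/mol in electronic energy above the separated molecules at B3LYP-D3(BJ)/def2-SVP in the gas phase.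

What does the whole step deliver? It comes with a reaction energy that comes to -64.5 kcal/mol in electronic energy between the minima at the two ends of the path at ωB97M-V/def2-TZVP//B3LYP-D3(BJ)/def2-SVP in the gas phase.

How high is the pass itself? The calculation arrives at a barrier of 11.3 kcal/mol in electronic energy above the complex of the two partners at ωB97M-V/def2-TZVP//B3LYP-D3(BJ)/def2-SVP in the gas phase. The blind forecast of 13.0 kcal/mol for the barrier in electronic energy above the complex of the two partners at ωB97M-V/def2-TZVP//B3LYP-D3(BJ)/def2-SVP in the gas phase was 1.7 kcal/mol too high, which counts as a hit.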